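How high is the barrier of the step `CS[C:4](=[S:6])[O:5][CH2:8]/[CH:2]=[CH:3]/C1OCCO1>>CS[C:4]([S:6][C@H:3](C1OCCO1)[CH:2]=[CH2:8])=[O:5]`, and how does that number vary with the kind of energy and with the point from which it is counted?

C4 carries a methylthio group, a double bond to S6 and a single bond to O5. O5 stands on the methylene carbon C8, C8 is joined to C2, and C2 is double-bonded to C3. C3 carries a ring carbon that stands between two oxygens. That ring has five members.

As drawn, from left to right, this step is a [3,3] rearrangement of an O-allylic thiono compound to the S-allylic thiolo compound, drawn as one step.

S6-C3 forms and O5-C8 breaks. In the same step, C4-O5 gains double-bond character, S6-C4 drops to a single bond, C8-C2 rises to a double bond and C2-C3 drops to a single bond. At the saddle point the reacting atoms form a ring of six atoms, in a boat shape.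

How high does this saddle point stand, and which number deserves the name of the barrier? As the convention of this answer, unless something else is named, barriers are counted from the reactant at its lowest located minimum and given in electronic energy, in the gas phase, at ωB97M-V/def2-TZVP//B3LYP-D3(BJ)/def2-SVP. On that count the calculation finds a 30.7 kcal/mol barrier above the reactant at its lowest located minimum, in electronic energy at ωB97M-V/def2-TZVP//B3LYP-D3(BJ)/def2-SVP in the gas phase.

What happens as the bare electronic energy gives way to the other kinds? With zero-point energy included, the step has a 29.3 kcal/mol barrier above the reactant at its lowest located minimum, in electronic energy with zero-point energy at ωB97M-V/def2-TZVP//B3LYP-D3(BJ)/def2-SVP in the gas phase. Enthalpy is the next kind, and here the step has a 29.0 kcal/mol barrier above the reactant at its lowest located minimum, in enthalpy at ωB97M-V/def2-TZVP//B3LYP-D3(BJ)/def2-SVP in the gas phase. Harmonic free energy at the standard pressure brings a 30.7 kcal/mol barrier above the reactant at its lowest located minimum, in free energy (harmonic, 1 atm) at ωB97M-V/def2-TZVP//B3LYP-D3(BJ)/def2-SVP in the gas phase.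

The low modes are the next matter. The treatment after Grimme places each vibration's entropy between that of a harmonic oscillator and that of a free rotor, nearer the rotor the softer the vibration, and it keeps zero-point energy and enthalpy harmonic. Treated in this way, the step has a 30.1 kcal/mol barrier above the reactant at its lowest located minimum, in free energy (low modes after Grimme, 1 atm) at ωB97M-V/def2-TZVP//B3LYP-D3(BJ)/def2-SVP in the gas phase.

And the standard state? The harmonic treatment gives a 30.7 kcal/mol barrier above the reactant at its lowest located minimum, in free energy (harmonic, 1 M) at ωB97M-V/def2-TZVP//B3LYP-D3(BJ)/def2-SVP in the gas phase. The treatment after Grimme gives a 30.1 kcal/mol barrier above the reactant at its lowest located minimum, in free energy (low modes after Grimme, 1 M) at ωB97M-V/def2-TZVP//B3LYP-D3(BJ)/def2-SVP in the gas phase.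

From where is the barrier counted? The path itself sets out from a minimum, and that minimum is a starting point of its own. The electronic energy on this count is a 30.7 kcal/mol barrier above the minimum at the reactant end of the path, in electronic energy at ωB97M-V/def2-TZVP//B3LYP-D3(BJ)/def2-SVP in the gas phase.

Where does the step lead? The calculation has a -7.7 kcal/mol reaction energy between the minima at the two ends of the path, in electronic energy at B3LYP-D3(BJ)/def2-SVP in the gas phase. The step ends with a -8.2 kcal/mol reaction energy between the minima at the two ends of the path, in electronic energy at ωB97M-V/def2-TZVP//B3LYP-D3(BJ)/def2-SVP in the gas phase.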